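We start with the drawing, `CO/[CH:6]=[CH:7]/[CH:4]=[C:8](/OC)[CH3:5]>>CO[CH2:6]/[CH:7]=[CH:4]\[C:8](OC)=[CH2:5]`, and read off the groups. C5 is a methyl carbon on C8, and it carries H5. C8 also bears a methoxy group. C6, at the far end of the chain through C4 and C7, bears the other methoxy group. On the right side, the former H5 sits on C6. H5-C5 breaks and H5-C6 forms. C5-C8 rises to a double bond, and C4-C7 rises to a double bond. C8-C4 drops to a single bond, and C7-C6 drops to a single bond.

As drawn, from left to right, this step is a [1,5]-sigmatropic hydrogen shift.

The forecaster reasoned that H5 must be shared between two carbons far apart, and it thought that the chain has to fold. The forecaster expected a slow step. The forecaster reasoned that the methoxy group on C6 makes that carbon a good acceptor for H5. The forecaster reasoned that the methoxy group on C8 helps polarize the new double bond. Both groups should trim the barrier only moderately. The forecaster reasoned that the reactant has two oxygen lone pairs conjugated into the diene and the product only one. The forecaster judged that the product diene is also less substituted. Both losses should make the step uphill.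

How high is the climb? We fix our terms on the board: energies are given in electronic energy at ωB97M-V/def2-TZVP//B3LYP-D3(BJ)/def2-SVP in the gas phase and a barrier is counted from the minimum at the reactant end of the path, unless something else is named. For this saddle point the calculation gives a barrier that comes to 43.5 kcal/mol in electronic energy above the minimum at the reactant end of the path at ωB97M-V/def2-TZVP//B3LYP-D3(BJ)/def2-SVP in the gas phase. On the height of the climb, the blind forecast of 34.0 kcal/mol for the barrier in electronic energy above the minimum at the reactant end of the path at ωB97M-V/def2-TZVP//B3LYP-D3(BJ)/def2-SVP in the gas phase turned out 9.5 kcal/mol too low.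

Now we walk through the kinds of energy. With zero-point energy we write a barrier that comes to 40.2 kcal/mol in electronic energy with zero-point energy above the minimum at the reactant end of the path at ωB97M-V/def2-TZVP//B3LYP-D3(BJ)/def2-SVP in the gas phase.

The enthalpy of activation is the enthalpy difference between the saddle point and the reactant minimum. In enthalpy we have a barrier that comes to 39.7 kcal/mol in enthalpy above the minimum at the reactant end of the path at ωB97M-V/def2-TZVP//B3LYP-D3(BJ)/def2-SVP in the gas phase.

Free energy is next, with a barrier that comes to 40.4 kcal/mol in free energy (harmonic, 1 atm) above the minimum at the reactant end of the path at ωB97M-V/def2-TZVP//B3LYP-D3(BJ)/def2-SVP in the gas phase. Treating the low modes after Grimme, we get a barrier that comes to 40.6 kcal/mol in free energy (low modes after Grimme, 1 atm) above the minimum at the reactant end of the path at ωB97M-V/def2-TZVP//B3LYP-D3(BJ)/def2-SVP in the gas phase. Then we change the standard state, and the harmonic treatment gives a barrier that comes to 40.4 kcal/mol in free energy (harmonic, 1 M) above the minimum at the reactant end of the path at ωB97M-V/def2-TZVP//B3LYP-D3(BJ)/def2-SVP in the gas phase.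

Now we keep the geometries and change the level. The barrier in electronic energy above the minimum at the reactant end of the path in the gas phase, always with the saddle point and the minima on both sides as optimised at B3LYP-D3(BJ)/def2-SVP, comes to 39.7 kcal/mol at B3LYP-D3(BJ)/def2-SVP, 40.6 kcal/mol at B3LYP-D3(BJ)/6-31G(d), 40.5 kcal/mol at B3LYP-D3(BJ)/def2-TZVP, 38.8 kcal/mol at PBE0-D3(BJ)/def2-SVP and 43.5 kcal/mol at ωB97M-V/def2-TZVP.

Where does the step lead? The path closes on a reaction energy of 12.0 kcal/mol in electronic energy between the minima at the two ends of the path at B3LYP-D3(BJ)/def2-SVP in the gas phase. It also carries a reaction energy of 10.0 kcal/mol in electronic energy between the minima at the two ends of the path at ωB97M-V/def2-TZVP//B3LYP-D3(BJ)/def2-SVP in the gas phase. The blind forecast of 4.0 kcal/mol for the reaction energy in electronic energy between the minima at the two ends of the path at ωB97M-V/def2-TZVP//B3LYP-D3(BJ)/def2-SVP in the gas phase turned out 6.0 kcal/mol too low.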